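At the transition state of this step, how far has each new bond come? The step, as drawn, is `Br[c:2]1[cH:6][cH:9]o[cH:1]1.c1ccc([C:8](c2ccccc2)=[S:4])cc1>>Br[C:2]1=[CH:6][C@H:9]2O[C@@H:1]1[C:8](c1ccccc1)(c1ccccc1)[S:4]2`. As drawn, from left to right, this step is a hetero-Diels-Alder reaction of a diene with a thiocarbonyl compound. Partner A is `Br[c:2]1[cH:6][cH:9]o[cH:1]1`, which bears C1, C2, C6 and C9, and partner B is `[S:4]=[C:8](c1ccccc1)c1ccccc1`, which bears S4 and C8.

Partner A is a five-membered ring with one oxygen atom. C1 and C9 are its two carbons bonded to that oxygen, and bromine sits on C2, the neighbour of C1. C6, C1 and C9 each carry a hydrogen. Partner B carries two phenyl groups on C8, which is double-bonded to S4. Two bonds form, C1-C8 and C9-S4, so a bridge of carbon and sulfur spans the ring of partner A. The oxygen atom of partner A stays linked to both C1 and C9. The drawn structures also demand a shift of the remaining bonds: C8-S4 drops to a single bond, C1-C2 and C6-C9 each drop to a single bond, and C2-C6 rises to a double bond. Does the bromine on C2, beside C1, leave the two new bonds at different stages, and which partner pays the greater price for reaching the saddle point?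

The bond orders are of Wiberg's kind, in the IAO basis, at B3LYP-D3(BJ)/def2-SVP. The optimised saddle point has lengths of 2.17 Å for C1-C8 and 2.27 Å for C9-S4 at the transition state and a single imaginary frequency of 402i cm-1. The product end of the path brings C1-C8 at 1.59 Å at the product end of the path and C9-S4 at 1.90 Å. How do the bond orders compare at the saddle point? The bond order of C1-C8 at the transition state, 0.44, and that of C9-S4, 0.49, are about the same. In terms of progress, C1-C8 stands at 48% of its change in bond order at the transition state, and C9-S4 stands at 54% of its change in bond order. Within partner A, the same structure carries a bond order of 1.55 for C2-C6, a bond order of 1.23 for C1-C2 and a bond order of 1.24 for C6-C9. In partner B the thiocarbonyl link shows a bond order of 1.29 for C8-S4. Where does this point lie between the two ends? This is a central transition state, and the path runs in one stage.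

Which pairing of frontier orbitals has the narrower gap? The gap from the HOMO of partner A to the LUMO of partner B at B3LYP-D3(BJ)/def2-SVP, 3.9 eV, is smaller than the gap from the HOMO of partner B to the LUMO of partner A at B3LYP-D3(BJ)/def2-SVP, 5.6 eV.

Energies come next. Here the level is B3LYP-D3(BJ)/def2-TZVP//B3LYP-D3(BJ)/def2-SVP in the gas phase, energies are told in electronic energy and a barrier is measured from the separated molecules, save where something else is named. How high is the climb? The calculation arrives at a 16.1 kcal/mol barrier above the separated molecules, in electronic energy at B3LYP-D3(BJ)/def2-TZVP//B3LYP-D3(BJ)/def2-SVP in the gas phase. What does bending each partner into shape cost? The electronic distortion energy of partner B at B3LYP-D3(BJ)/def2-SVP in the gas phase, 13.9 kcal/mol, is smaller than that of partner A, 22.9 kcal/mol. The 22.9 kcal/mol of electronic energy to distort partner A, the 13.9 kcal/mol of electronic energy to distort partner B and the electronic interaction energy of -25.3 kcal/mol between them add up to the barrier of 11.5 kcal/mol in electronic energy above the separated molecules at B3LYP-D3(BJ)/def2-SVP in the gas phase. And where does the step end? It closes with a reaction energy that comes to -0.4 kcal/mol between the separate, relaxed molecules of the two sides, in electronic energy at B3LYP-D3(BJ)/def2-TZVP//B3LYP-D3(BJ)/def2-SVP in the gas phase. For steps of this kind the more reliable ωB97M-V/def2-TZVP puts the reaction energy about 9 kcal/mol lower than B3LYP-D3(BJ)/def2-TZVP does, which would make it about -9 kcal/mol for this step.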